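Which bonds change when these two molecules react, and how high is the barrier?

Let us start with the groups on the reacting atoms, as they stand in the drawing: `CC[C:8](C)=[N+:4]=[N-:1].FC(F)(F)[C:6]#[CH:2]>>CC[C@@:8]1(C)[N:4]=[N:1][CH:2]=[C:6]1C(F)(F)F`. As drawn, from left to right, this step is a 1,3-dipolar cycloaddition of a diazo compound to an alkyne.

Take the diazo compound on the left, `CC[C:8](C)=[N+:4]=[N-:1]`. Its chain of three atoms runs C8, N4, N1. C8 carries a methyl group and an ethyl group, has no hydrogen, and is double-bonded to N4. N4 bears the formal plus charge. N1, the end atom of the chain, bears the formal minus charge and has no substituent.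

Now the alkyne, `[CH:2]#[C:6]C(F)(F)F`. Its two reacting carbons, C6 and C2, are joined by a triple bond. C6 carries the trifluoromethyl group, and C2 carries one hydrogen.

Two bonds form in this step. C8-C6 joins the carbon with the methyl and ethyl groups to the carbon with the trifluoromethyl group. N1-C2 joins the end nitrogen to the carbon with the hydrogen. The two substituted carbons therefore become neighbours, and the nitrogen end of the chain meets the hydrogen-bearing end of the alkyne. C8-N4 drops to a single bond, and C6-C2 drops to a double bond.

What is new in the product, `CC[C@@:8]1(C)[N:4]=[N:1][CH:2]=[C:6]1C(F)(F)F`, is a five-membered ring of C8, N4, N1, C2 and C6, with no formal charges left on it. C8 now bears four different groups: methyl, ethyl, N4 and C6. C6 bears the trifluoromethyl group on the ring double bond, and C2 bears its hydrogen there.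

Gas phase, electronic energies, barriers from the separated molecules; the geometries come from B3LYP-D3(BJ)/def2-SVP.

Between M06-2X/def2-TZVP and ωB97M-V/def2-TZVP this step's barrier moves by -1.4 kcal/mol: from 7.7 kcal/mol to 6.3 kcal/mol.

Of its class 226 steps are computed alike: for them that move has a median of -1.9 kcal/mol, and eight of ten lie between -2.4 kcal/mol and -1.4 kcal/mol: this step lies at the upper edge of that span.

In eight of ten or more of these steps the class's median, added to the barrier at M06-2X/def2-TZVP, gave the barrier at ωB97M-V/def2-TZVP to within 0.5 kcal/mol: on a next step of the class computed alike allow for that much.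

For this step too the sum came within the allowance: 5.8 kcal/mol, 0.5 kcal/mol from its barrier at ωB97M-V/def2-TZVP.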